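Start with the groups on and next to the reacting atoms in the drawing: `O=[S:5]1(=O)[CH2:4][C:3](Cl)=[CH:9][C@H:1]1c1ccccc1>>O=[S:5]=O.Cl[C:3](=[CH2:4])/[CH:9]=[CH:1]/c1ccccc1`. As drawn, from left to right, this step is a cheletropic loss of sulfur dioxide from a 3-sulfolene to a diene. The starting material has a five-membered ring made up of S5, C4, C3, C9 and C1. S5 carries two oxygens, each by a double bond, and its ring neighbours are C4 and C1. C4 is a methylene carbon with two hydrogens. C1 carries one hydrogen and a phenyl ring, and it is a stereocentre as drawn. C3, next to C4, carries a chlorine and is double-bonded to C9, which has one hydrogen. The product side has two separate molecules. One is sulfur dioxide, made up of S5 and its two oxygens. The other is an open-chain diene with a methylene end at C4, the chlorine on C3, one hydrogen each on C9 and C1, and the phenyl ring on C1, drawn trans to C3 across C9-C1. Two bonds break: C4-S5 and C1-S5. C4-C3 rises to a double bond, C9-C1 rises to a double bond, and C3-C9 drops to a single bond. C1 is no longer a stereocentre in the diene. By reaction energy is meant the difference between the separate, relaxed molecules of the two sides; both levels are run on one set of geometries, from B3LYP-D3(BJ)/def2-SVP; electronic energies in the gas phase are used throughout. This step's reaction energy reads -6.4 kcal/mol at B3LYP/def2-SVP and 2.7 kcal/mol at B3LYP-D3(BJ)/def2-SVP: a shift of +9.1 kcal/mol; the reaction energy's sign turns between the two levels. Among the 493 steps counted for this class, shifts run from +6.3 kcal/mol to +10.1 kcal/mol in eight cases of ten, with a median of +7.6 kcal/mol; among those counted, this step lies inside that span. For a further step in this class, the class's rule gives its reaction energy at B3LYP-D3(BJ)/def2-SVP as the one at B3LYP/def2-SVP plus 7.6 kcal/mol, usually to within 2.5 kcal/mol (how far the span above reaches from its median); the margin tells how well the one level can stand in for the other in this class, not how accurate either is. This step by the rule: -6.4 kcal/mol plus 7.6 kcal/mol comes to 1.2 kcal/mol; the calculation at B3LYP-D3(BJ)/def2-SVP has 2.7 kcal/mol, a gap of 1.5 kcal/mol, inside the margin.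

How often such an estimate holds was counted on some computed cases of the class; for further cases it may hold less often.

On the same geometries the more reliable ωB97M-V/def2-TZVP gives this step a reaction energy of +12.7 kcal/mol.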